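Which groups sit on the reacting atoms in `C[C:8]#[N+:3][N-:4]/[C:5](C)=[N:6]/c1cccc(C#N)c1>>C[c:8]1[n:3][n:4][c:5](C)[n:6]1-c1cccc(C#N)c1`? As drawn, from left to right, this step is a ring closure of an N-imidoyl nitrile imine to a 4H-1,2,4-triazole. C8 carries a methyl group and is triply bonded to N3. C5 carries a second methyl group and is doubly bonded to N6. N6 carries a phenyl ring with a cyano group at the meta position. N3 and N4 bear no substituent.

How are the reacting atoms linked in the reactant? They form an open chain of five atoms, running C8, N3, N4, C5, N6, with C8 and N6 at its two ends.

Where do the formal charges lie? N3 bears a formal positive charge and N4 a formal negative charge, so the two charges stand on neighbouring nitrogen atoms. The product as drawn has no formal charge.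

Which bond is new? C8-N6 forms, joining the two ends of the chain. It is the one bond that forms, and no bond breaks as drawn.

Which drawn bonds change their order? C8-N3 drops to a double bond. N4-C5 rises to a double bond. C5-N6 drops to a single bond.

What does the product contain? It is a five-membered ring of three nitrogen atoms and two carbon atoms. N6 now has three bonds, to C8, to C5 and to the phenyl ring.

The geometries are those optimised in the gas phase, and a solvent model enters by single-point energies on them; as its zero a barrier has the reactant at its lowest located minimum; the barriers told here are electronic energies, all at B3LYP-D3(BJ)/def2-SVP. In the gas phase this step's barrier is 5.5 kcal/mol; in a conductor-like polarizable continuum model of toluene it is 6.0 kcal/mol; the shift with the change of medium is +0.5 kcal/mol. Across the 44 steps counted in this class, the median shift of the barrier is +0.5 kcal/mol; eight of ten lie between +0.2 kcal/mol and +0.8 kcal/mol; this step is one of the counted; it lies within that span. Where a further step of this class comes in, the barrier in the gas phase plus 0.5 kcal/mol serves as the estimate of the one in the conductor-like model of toluene, plus or minus 0.3 kcal/mol (so far does the span reach from its median); the margin tells how well the one medium's barrier can stand in for the other's, nothing on the continuum model's accuracy; more than half of the median shift is margin here (0.3 kcal/mol of 0.5 kcal/mol): the direction carries to a further step, the size much less so. Put to this step, the rule gives 5.5 kcal/mol plus 0.5 kcal/mol, or 6.0 kcal/mol: to the tenth the barrier computed in the conductor-like model of toluene; had nothing been added, 0.5 kcal/mol would lie between the two.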